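Which bonds have to be made and broken in `CC1(C)C[CH:2]=[N+:6]([O-:8])[C:7]1=O>>CC1(C)C[CH:2]=[N:6][O:8][C:7]1=O`, and how high is the barrier of this step?

C7-O8 has to form and C7-N6 has to break. The steps of one class all share one pattern of changing bonds between the same elements; in this step a carbon-oxygen bond forms and a carbon-nitrogen bond breaks; the members are steps that start from one molecule, taken from a public data set and computed anew. The class takes in which changing bonds share an atom and leaves out all else in a structure; in size the members go up to 10 non-hydrogen atoms.

The reactant is a five-membered ring of N6 and four carbons: C7, C2, a methylene carbon and a carbon bearing two methyl groups. N6 carries a formal positive charge and is bonded to three atoms: to C2 by a double bond, and to C7 and O8 by single bonds. O8 has N6 as its only neighbour and carries the formal negative charge. C7 is a carbonyl carbon: beside N6 it holds its own doubly bonded oxygen and the carbon with the two methyl groups. C2 bears one hydrogen and the methylene carbon. The product is a six-membered ring with O8 as its new member, standing between N6 and C7. C7 now bears O8 in place of N6, N6 has C2 and O8 as its two neighbours, and both N6 and O8 are neutral.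

Measured from the minimum at the reactant end of the path, the two barriers share one level, B3LYP-D3(BJ)/def2-SVP in the gas phase, which also gave geometries and harmonic frequencies; in this class one molecule passes through the saddle point. Vibrations keep half a quantum each even at absolute zero: the zero-point energy; its change on the way to the saddle point goes into the barrier. The electronic barrier of this step, 72.9 kcal/mol, becomes 70.4 kcal/mol with zero-point energy: the correction amounts to -2.5 kcal/mol. Counted over 137 of the class's steps, the correction has a median of -2.1 kcal/mol; the middle four fifths reach from -2.7 kcal/mol to -0.9 kcal/mol; the step told here lies inside that range. For a further step of the class: its electronic barrier less 2.1 kcal/mol, margin 1.2 kcal/mol: enough in at least four of five counted steps. What the median correction gives here, 70.8 kcal/mol, misses the computed 70.4 kcal/mol by 0.4 kcal/mol: inside the margin.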